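How does this ring come apart, and which of its bonds gives way on the way to carbon dioxide?

Let us start with what the drawing tells us. The reactant `C[Si](C)(C)c1ccc(-[c:6]2[n:3][s:2][c:4](=O)[o:1]2)cc1` has a five-membered ring. Walk round it and you meet C6, N3, S2, C4 and O1, and O1 links back to C6. C6 carries the para trimethylsilylphenyl group and sits between N3 and O1. C4 carries the carbonyl oxygen and sits between S2 and O1. The products are `C[Si](C)(C)c1ccc([C:6]#[N+:3][S-:2])cc1`, a nitrile sulfide that keeps the aryl group on C6, and `O=[C:4]=[O:1]`, which contains C4 and O1. Two ring bonds break, C6-O1 and S2-C4. C6-N3 rises to a triple bond, and C4-O1 rises to a double bond. No bond of the aryl group is on the list of bonds that change.

From these structures one would expect the two breaking bonds to behave differently. The forecaster reasoned that S2-C4 would be the weakest bond in the ring, and that stretching it would be repaid at once as the carbonyl began to become carbon dioxide. It argued that C6-O1 should be a stronger bond, able to let go only once C6-N3 had gained triple-bond character. The forecaster pictured S2-C4 lengthening and C6-O1 releasing only afterward. It concluded that the path would run in two stages through one transition state. The forecaster thought that a very stable small molecule beside a rather unstable dipole would leave the step uphill in electronic energy, and that the transition state should therefore resemble the products and sit late. It also estimated the height of the barrier from the thermal behaviour it expected of this ring type.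

Now the calculation, and two conventions come with it. The level is B3LYP-D3(BJ)/def2-SVP in the gas phase and the energies are given in electronic energy, unless something else is named; a barrier is counted from the minimum at the reactant end of the path. The charges are IAO charges and the bond orders are of Wiberg's kind, in the IAO basis.

Begin at the reactant end and watch the two ring bonds that break. 1% into the stretch of the path in which the bonds change, the electronic energy at B3LYP-D3(BJ)/def2-SVP in the gas phase stands at 6.0 kcal/mol above the minimum at the reactant end of the path; C6-O1 is 1.45 Å long (bond order 0.96), S2-C4 is 1.85 Å long (0.98).

Next, look for the top of the climb. Where on the path does the saddle point stand? The transition state lies at 48% of the stretch of the path in which the bonds change. The climb to that point is a barrier in electronic energy above the minimum at the reactant end of the path at B3LYP-D3(BJ)/def2-SVP in the gas phase that comes to 33.5 kcal/mol. Right beside it stands a barrier in electronic energy above the minimum at the reactant end of the path at ωB97M-V/def2-TZVP//B3LYP-D3(BJ)/def2-SVP in the gas phase that comes to 41.2 kcal/mol. As for the height, the blind forecast of 33.0 kcal/mol for the barrier in electronic energy above the minimum at the reactant end of the path at B3LYP-D3(BJ)/def2-SVP in the gas phase lies 0.5 kcal/mol under the calculated value and counts as a hit.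

How far have the bond changes come at the top? The blind forecast that the transition state would be late holds: judged by how far the bond changes have come, the transition state is late.

What about the sequence of the two ring bonds? Look for the place on the path where each one reaches its midpoint. C6-O1 is half changed at 32% of the stretch of the path in which the bonds change, and S2-C4 is half changed at 48% of that stretch. Then compare the two at the saddle point. C6-O1 is further along than S2-C4 at the transition state. The blind forecast that S2-C4 would change before C6-O1 along the path does not hold: along the path S2-C4 lags behind C6-O1.

Now go on to the product end of the stretch and read the same two ring bonds again. 99% into the stretch of the path in which the bonds change, the electronic energy at B3LYP-D3(BJ)/def2-SVP in the gas phase stands at 18.9 kcal/mol above the minimum at the reactant end of the path; C6-O1 is 2.49 Å long (bond order 0.02), S2-C4 is 2.71 Å long (0.10).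

One question remains, the shape of the path as a whole. The blind forecast that the path would run in two stages does not hold: the path has a single stage.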